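The reaction `C/[C:6](C[N:2](C)[C:8](N)=O)=[N:3]/O>>C[C@@:6]1([N:3](O)[C:8](N)=O)C[N:2]1C` has an oxime at one end of its reactant and a urea at the other. C6 is the oxime carbon: it carries a methyl group and a methylene group and is doubly bonded to N3, which bears a hydroxyl group. The methylene group links C6 to N2, a urea nitrogen that also bears a methyl group. C8 is the carbonyl carbon of the urea; besides its oxygen and N2, it bears a terminal amino group. Three atoms lie between C8 and N3 along the chain: N2, the methylene carbon and C6. A class means here the same pattern of bonds that form, break or change their order, between the same elements; its members are steps of two public data sets, computed anew. Four bonds change in this step. N2-C6 forms, joining the urea nitrogen to the oxime carbon. N2-C8 breaks and C8-N3 forms, so the carbamoyl group passes from N2 to N3 with its carbonyl oxygen and amino group intact. C6-N3 drops to a single bond. The two methyl groups, the methylene group and the hydroxyl group keep all their bonds. At the saddle point, the reacting atoms N2, C6, N3 and C8 form a ring of four atoms. The product is an aziridine, with a three-membered ring of N2, the methylene carbon and C6. In this ring, N2 bears the methyl group as its one substituent outside the ring, and C6 is a stereocentre bearing a methyl group and N3. N3 now carries the hydroxyl group and the carbamoyl group, which makes the side chain a hydroxyurea. Counted from the minimum at the reactant end of the path: electronic energies, gas phase, geometries from B3LYP-D3(BJ)/def2-SVP throughout. -0.6 kcal/mol: by so much this step's barrier moves from M06-2X/def2-TZVP, 76.5 kcal/mol, to ωB97M-V/def2-TZVP, 75.9 kcal/mol. The class's own record, 101 steps computed alike: a median move of -0.8 kcal/mol, eight of ten from -1.9 kcal/mol to +0.4 kcal/mol: this step lies inside that span. For a next step of this class computed alike: add the class's median to the barrier at M06-2X/def2-TZVP and allow for 1.2 kcal/mol: in eight of ten or more of these steps the sum lay that near the barrier at ωB97M-V/def2-TZVP. For this step the sum is 75.7 kcal/mol and the barrier at ωB97M-V/def2-TZVP 75.9 kcal/mol: 0.2 kcal/mol apart, within the allowance; taken as it is, the barrier at M06-2X/def2-TZVP misses that at ωB97M-V/def2-TZVP by 0.6 kcal/mol; this step is one of the 101 steps counted.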